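Look with me at what is drawn. You have a six-membered ring in `Cc1cc[nH:2]c(=[S:5])c1`, and the partner is one water molecule, `[OH2:9]`. N2 is a ring atom and carries H2. The ring carbon next to N2 carries S5 through a double bond. A methyl group is bonded to the ring carbon across from N2. In the water molecule, O9 carries H9. Here is the whole reaction: `Cc1cc[nH:2]c(=[S:5])c1.[OH2:9]>>Cc1cc[n:2]c([SH:5])c1.[OH2:9]`. The step drawn here, read from left to right, is a tautomerisation by a 1,3-proton shift over one relay molecule. Read the two sides against each other and you can name the bonds: H2-N2 breaks and H2-O9 forms, O9-H9 breaks and S5-H9 forms. So H2 passes from N2 to O9, and H9 passes from O9 to S5. Notice that O9 takes part in both transfers: it takes H2 and gives up H9. On the product side, S5 carries the former H9 and N2 has no hydrogen.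

You now have the atoms to watch, and you can start putting questions to the calculation. Two conventions come in here. First, read every energy as electronic energy at B3LYP-D3(BJ)/ma-def2-SVP (with p functions on hydrogen) in a conductor-like polarizable continuum model of water unless the sentence names something else, and every barrier as measured from the complex of the two partners; the geometries were optimised in that medium too. Second, by bond order is meant the Wiberg bond order in the IAO basis, by charge the IAO charge.

Keep your eye on H2 and H9, and on N2, O9 and S5. 3% into the stretch of the path in which the bonds change, the electronic energy at B3LYP-D3(BJ)/ma-def2-SVP (with p functions on hydrogen) in a conductor-like polarizable continuum model of water stands at 1.4 kcal/mol above the complex of the two partners; H2-O9 is 1.70 Å long (bond order 0.12), S5-H9 is 2.09 Å long (0.16), H2-N2 is 1.04 Å long (0.76), O9-H9 is 0.99 Å long (0.73).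

Now take the two bonds at H2: do they change one after the other, or side by side? Along the path H2-O9 and H2-N2 change together. Along the path the bonds change in one stage. Where are those two bonds half changed? H2-O9 is half changed at 41% of the stretch of the path in which the bonds change, and H2-N2 is half changed at 41% of that stretch. And the two bonds at H9? S5-H9 is half changed at 50% of that stretch, and O9-H9 is half changed at 51% of that stretch.

Where does the transition state lie? The transition state comes at 50% of that stretch. How far have the four bonds come there? At the transition state the four forming and breaking bonds stand, on average, at 61% of their change in bond order; under 40% counts as early and over 60% as late, so it is late; the per cent of the stretch measures something else, the place on the way. Which has come further at that point, H2-N2 or S5-H9? At the transition state, H2-N2 is further along than S5-H9.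

How high is the transition state, then? The calculation puts the climb at a barrier of 18.8 kcal/mol at B3LYP-D3(BJ)/ma-def2-SVP (with p functions on hydrogen) in a conductor-like polarizable continuum model of water, in electronic energy, above the complex of the two partners. Beside it stands a barrier of 19.7 kcal/mol at ωB97M-V/def2-TZVP//B3LYP-D3(BJ)/ma-def2-SVP (with p functions on hydrogen) in a conductor-like polarizable continuum model of water, in electronic energy, above the complex of the two partners.

Now look again at O9 and S5 and the hydrogens H2 and H9. 76% into the stretch of the path in which the bonds change, the electronic energy at B3LYP-D3(BJ)/ma-def2-SVP (with p functions on hydrogen) in a conductor-like polarizable continuum model of water stands at 13.6 kcal/mol above the complex of the two partners; H2-O9 is 1.01 Å long (bond order 0.68), S5-H9 is 1.38 Å long (0.84), H2-N2 is 1.64 Å long (0.20), O9-H9 is 1.67 Å long (0.13).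

From the point at 76% of that stretch the energy has 3.1 kcal/mol yet to fall to the minimum at the product end of the path. The step carries a reaction energy of 10.5 kcal/mol at B3LYP-D3(BJ)/ma-def2-SVP (with p functions on hydrogen) in a conductor-like polarizable continuum model of water, in electronic energy, between the minima at the two ends of the path.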